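`CC(Cl)=[C:6]=[O:9].CC(C)[C:5](C)=[C:4]=O`

Which bonds have to be made and which broken among C4, C5, C6 and O9 in this reaction: `CC(Cl)=[C:6]=[O:9].CC(C)[C:5](C)=[C:4]=O>>C/C(Cl)=[C:6]1/[O:9][C:4](=O)[C@@:5]1(C)C(C)C`? The step drawn here, read from left to right, is a [2+2] cycloaddition of two ketenes to a 4-alkylidene beta-lactone (the diketene type). On the left stand two ketenes. In `CC(Cl)=[C:6]=[O:9]`, C6 is the middle carbon of the ketene unit, with O9 as its oxygen, and its other neighbour carries a chlorine and a methyl group. In `C[C:5](=[C:4]=O)C(C)C`, C4 is the middle carbon, double-bonded to an unlabelled oxygen, and C5 is the end carbon, carrying a methyl group and an isopropyl group. On the right stands one molecule, `C/C(Cl)=[C:6]1/[O:9][C:4](=O)[C@@:5]1(C)C(C)C`, with a four-membered ring. The new bonds are C5-C6 and C4-O9. C5-C4 drops to a single bond, and C6-O9 drops to a single bond; no atom leaves its partner. The ring runs C6, O9, C4, C5 and back to C6. C4 now bears the carbonyl oxygen. Outside the ring, C6 is double-bonded to the carbon with the chlorine and the methyl group, drawn with a fixed configuration. C5 has four different neighbours, the methyl group, the isopropyl group, C4 and C6, and is drawn as a single stereocentre. Reaction energies are differences between the separate, relaxed molecules of the two sides; one set of geometries, optimised at B3LYP-D3(BJ)/def2-SVP, serves both levels; the comparison is of electronic energies in the gas phase. This step's reaction energy reads -38.6 kcal/mol at M06-2X/def2-TZVP and -40.8 kcal/mol at ωB97M-V/def2-TZVP; the shift is -2.2 kcal/mol. Among the 134 steps counted for this class, the shift has a median of -1.9 kcal/mol, eight of ten from -2.5 kcal/mol to -1.3 kcal/mol; this step is not among those counted; it lies inside that span. Given a further step of the class, its reaction energy at M06-2X/def2-TZVP less 1.9 kcal/mol stands for the one at ωB97M-V/def2-TZVP, allowing 0.6 kcal/mol, that span's farthest reach from its median; the margin tells how well the one level can stand in for the other in this class, not how accurate either is. This step by the rule: -38.6 kcal/mol less 1.9 kcal/mol comes to -40.5 kcal/mol; the value computed at ωB97M-V/def2-TZVP is -40.8 kcal/mol, a gap of 0.3 kcal/mol, inside the margin.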